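As drawn, the molecule `[CH:5]#[N+:3][CH2-:6]` has a nitrogen, N3, in the middle with a formal positive charge. C5 at one end bears a single hydrogen and is triply bonded to N3, and C6 at the other end is a methylene carbon with a formal negative charge. The molecule `C[C:7](C(=O)C(F)(F)F)=[CH2:8]` has a double bond C7-C8 whose two ends differ: C8 is a bare methylene, whereas C7 bears a methyl group and a carbonyl group, and that carbonyl carries a trifluoromethyl group.

Two bonds must form, joining the ends of one molecule to the ends of the other, and there are two ways to do it. One is path 2, `[CH:5]#[N+:3][CH2-:6].C[C:7](C(=O)C(F)(F)F)=[CH2:8]>>C[C@:7]1(C(=O)C(F)(F)F)[CH:5]=[N:3][CH2:6][CH2:8]1`, in which C5-C7 and C6-C8 form. The other is path 1, `[CH:5]#[N+:3][CH2-:6].C[C:7](C(=O)C(F)(F)F)=[CH2:8]>>C[C@@:7]1(C(=O)C(F)(F)F)[CH2:6][N:3]=[CH:5][CH2:8]1`, in which C5-C8 and C6-C7 form. Each product as drawn holds a five-membered ring with a carbon-nitrogen double bond. C7-C8 drops to a single bond on both paths, and the methyl and acyl groups stay on C7.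

The forecaster reasoned that C6 would be the nucleophilic end of the ylide and C5 the electrophilic one, which is probably mistaken, since the nucleophilic end of a simple nitrile ylide is usually the nitrile carbon, here C5. It reasoned that the trifluoromethyl ketone would drain electron density from C8 and that negative charge could rest on C7 next to the carbonyl. From the polarity it had assumed, the forecaster judged that path 2 would be the matched approach, with C6 reaching C8 and C5 reaching C7. The forecaster thought that path 1 would suffer from mismatched polarity, on the same assumption, and from the groups already on C7. The forecaster expected that path 2 would have the lower barrier by a definite gap.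

For the energies, the level is ωB97M-V/def2-TZVP//B3LYP-D3(BJ)/def2-SVP in the gas phase, the energies are given in electronic energy and a barrier is counted from the separated molecules, unless something else is named. Concerning the order of the two barriers, the blind forecast that path 2 would have the lower barrier does not hold: the barrier in electronic energy above the separated molecules at ωB97M-V/def2-TZVP//B3LYP-D3(BJ)/def2-SVP in the gas phase on path 2, 0.6 kcal/mol, is higher than that on path 1, -0.9 kcal/mol. The blind forecast of 4.0 kcal/mol for the gap by which path 2 would lie below the other, both barriers taken in electronic energy above the separated molecules at ωB97M-V/def2-TZVP//B3LYP-D3(BJ)/def2-SVP in the gas phase, came out 5.5 kcal/mol too large.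

The geometry of each saddle point comes next. On path 1, C6-C7 at the transition state of path 1, 2.80 Å, is longer than C5-C8, 2.30 Å. On path 2, C5-C7 at the transition state of path 2, 2.57 Å, is longer than C6-C8, 2.35 Å.

With both saddle points described, the comparison of the paths can be stated: path 1 is favoured over path 2, of the paths computed. In numbers, the barrier in electronic energy above the separated molecules at ωB97M-V/def2-TZVP//B3LYP-D3(BJ)/def2-SVP in the gas phase of path 2 lies 1.5 kcal/mol above that of path 1.

What, then, distinguishes the two saddle points? How far the forming bonds have come needs a measure, and here by bond order is meant the Wiberg bond order in the IAO basis, at B3LYP-D3(BJ)/def2-SVP. The mean share of their change in bond order that the two forming bonds have made at the transition state of path 1, 17%, and that at the transition state of path 2, 20%, are about the same. The transition state is early in both paths. How evenly the two bonds share that progress is a separate question, and the synchronicity at the transition state of path 2, 0.69, is larger than that at the transition state of path 1, 0.60.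

Turning from the saddle points to the products, the reaction energy in electronic energy between the separate, relaxed molecules of the two sides at ωB97M-V/def2-TZVP//B3LYP-D3(BJ)/def2-SVP in the gas phase on path 2, -72.3 kcal/mol, is higher than that on path 1, -73.9 kcal/mol. Finally, the barrier in electronic energy above the separated molecules at B3LYP-D3(BJ)/def2-SVP in the gas phase on path 1, -5.0 kcal/mol, is lower than that on path 2, -3.1 kcal/mol.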